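`C=C[C:4]#[N+:2][O-:3].C[C@H](Br)[CH:7]=[O:5]`

A vinyl group sits on C4 of `C=C[C:4]#[N+:2][O-:3]`, and from C4 the chain runs through N2, formally positive, to O3, formally negative. In `C[C@H](Br)[CH:7]=[O:5]` the carbonyl carbon C7 bears a hydrogen and a neighbouring stereocentre, a carbon that holds bromine, a methyl group and a hydrogen. The step as drawn is `C=C[C:4]#[N+:2][O-:3].C[C@H](Br)[CH:7]=[O:5]>>C=C[C:4]1=[N:2][O:3][C@H:7]([C@H](C)Br)[O:5]1`. The step drawn here, read from left to right, is a 1,3-dipolar cycloaddition of a nitrile oxide to a carbonyl group. Two bonds form: C4-O5 links the nitrile carbon to the carbonyl oxygen, and O3-C7 links the terminal oxygen of the dipole to the carbonyl carbon. The C4-N2 triple bond drops to a double bond, the O5-C7 double bond drops to a single bond, and the formal charges on N2 and O3 are gone. New in the product is a five-membered ring of C4, N2, O3, C7 and O5. In it C4 bears the vinyl group and two ring neighbours, while C7, a new stereocentre as drawn, bears both ring oxygens, a hydrogen and the bromine-bearing carbon. Both barriers are electronic energies in the gas phase, counted from the separated molecules, on geometries from B3LYP-D3(BJ)/def2-SVP. At B3LYP/def2-SVP this step's barrier is 12.3 kcal/mol, at B3LYP-D3(BJ)/def2-SVP 6.3 kcal/mol: a move by -6.0 kcal/mol. Its class, 69 steps computed alike, has a median of -5.5 kcal/mol for that change, with eight of ten from -6.5 kcal/mol to -4.8 kcal/mol: this step lies inside that span. For a next step of this class computed alike, add the class's median to its barrier at B3LYP/def2-SVP and allow 1.0 kcal/mol either way for the barrier at B3LYP-D3(BJ)/def2-SVP: eight of ten or more of the counted steps lay inside. On this step itself the barrier at B3LYP/def2-SVP lies 6.0 kcal/mol from the one at B3LYP-D3(BJ)/def2-SVP; the median added brings it to 6.8 kcal/mol, 0.5 kcal/mol away: within the allowance. The 69 steps counted include this step.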